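Which of the numbers people quote for this selenium step is actually the barrier?

Let's start with the drawing, because every number belongs to this one change: `C[Se@@:5]([CH2:4][C:3](C(=O)C(F)(F)F)=[CH2:9])=[O:2]>>C[Se:5][O:2][CH2:9][C:3](C(=O)C(F)(F)F)=[CH2:4]`. Se5 carries a methyl group and O2, and it is bonded to the methylene carbon C4. C4 is joined to C3. C3 carries a carbonyl group that bears a trifluoromethyl group, and it is double-bonded to the methylene end C9.

Now read across the arrow. C9-O2 forms and C4-Se5 breaks. C3-C4 rises to a double bond, C9-C3 drops to a single bond, and Se5-O2 drops to a single bond as well. At the transition state, the reacting atoms Se5, O2, C9, C3 and C4 make a ring of five atoms.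

As drawn, from left to right, this step is a [2,3]-sigmatropic rearrangement of an allylic sulfoxide or selenoxide (the Mislow-Evans type).

That gives us four things to ask. How high is the saddle point? From which minimum does the count start? What becomes of the number at other levels on the same geometries? And what happens when a solvent surrounds the molecule?

We need a reference before any number can mean anything, so take this one: the setting, unless another is named: electronic energy, ωB97M-V/def2-TZVP//B3LYP-D3(BJ)/def2-SVP, the gas phase, with a barrier measured from the reactant at its lowest located minimum. Counted that way, the step has a 12.4 kcal/mol barrier at ωB97M-V/def2-TZVP//B3LYP-D3(BJ)/def2-SVP in the gas phase, in electronic energy, above the reactant at its lowest located minimum.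

Only one molecule takes part here, so the choice of zero lies between two minima of that molecule. The path has a starting point of its own, the minimum at its reactant end. From that point the step has a 9.7 kcal/mol barrier at ωB97M-V/def2-TZVP//B3LYP-D3(BJ)/def2-SVP in the gas phase, in electronic energy, above the minimum at the reactant end of the path.

Next, keep the geometries and change the level alone. On the geometries optimised at B3LYP-D3(BJ)/def2-SVP, the saddle point's and those of the minima on both sides, the barrier in electronic energy above the reactant at its lowest located minimum in the gas phase comes to 7.4 kcal/mol at B3LYP-D3(BJ)/def2-SVP, 8.6 kcal/mol at B3LYP-D3(BJ)/def2-TZVP, 9.2 kcal/mol at PBE0-D3(BJ)/def2-TZVP, 11.4 kcal/mol at ωB97X-D/def2-SVP and 12.4 kcal/mol at ωB97M-V/def2-TZVP.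

Each of those levels can also be set against the one used to optimise the geometries. We begin with the change that keeps the functional: in electronic energy in the gas phase, the change from B3LYP-D3(BJ)/def2-SVP to B3LYP-D3(BJ)/def2-TZVP//B3LYP-D3(BJ)/def2-SVP raises the barrier, counted from the reactant at its lowest located minimum, by 1.2 kcal/mol. Next come a new functional and a new basis set: in electronic energy in the gas phase, the change from B3LYP-D3(BJ)/def2-SVP to PBE0-D3(BJ)/def2-TZVP//B3LYP-D3(BJ)/def2-SVP raises the barrier, counted from the reactant at its lowest located minimum, by 1.8 kcal/mol. Then comes a new functional on the original basis set: in electronic energy in the gas phase, the change from B3LYP-D3(BJ)/def2-SVP to ωB97X-D/def2-SVP//B3LYP-D3(BJ)/def2-SVP raises the barrier, counted from the reactant at its lowest located minimum, by 4.0 kcal/mol.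

The surrounding medium comes last. At B3LYP-D3(BJ)/def2-SVP, in electronic energy, a conductor-like polarizable continuum model of acetonitrile in place of the gas phase raises the barrier, counted from the reactant at its lowest located minimum, by 1.6 kcal/mol. With another solvent, at B3LYP-D3(BJ)/def2-SVP, in electronic energy, a conductor-like polarizable continuum model of toluene in place of the gas phase moves the barrier, counted from the reactant at its lowest located minimum, by 0.8 kcal/mol: the two values count as about the same. Staying with that solvent, at B3LYP-D3(BJ)/def2-SVP, in electronic energy, the SMD (solvation model based on density) continuum model of toluene in place of the gas phase moves the barrier, counted from the reactant at its lowest located minimum, by 0.2 kcal/mol: the two values count as about the same.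

So where does the step lead? The step has a reaction energy of -14.8 kcal/mol at ωB97M-V/def2-TZVP//B3LYP-D3(BJ)/def2-SVP in the gas phase, in electronic energy, between the minima at the two ends of the path. The path shows a reaction energy of -17.8 kcal/mol at B3LYP-D3(BJ)/def2-SVP in the gas phase, in electronic energy, between the minima at the two ends of the path.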